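What does this ring pay to reach its saddle point, and what does that saddle point look like? We put the step on the board: `C[C@@H:1]1[O:4][CH:9]=[C:5]1c1ncco1>>C/[CH:1]=[C:5](\c1ncco1)[CH:9]=[O:4]`. The step drawn here, read from left to right, is a four-electron ring opening of a 2H-oxete.

Let us read the left side slowly. The ring has four atoms: C1, O4, C9 and C5. C1 carries the methyl group and a hydrogen. C9 carries a hydrogen, and C5 carries the oxazole ring, joined through the ring carbon that lies between its nitrogen and its oxygen. On the right the four-membered ring is gone, and we have an open chain: the methyl group on C1, the oxazole ring still on C5, and an aldehyde end at C9.

Now the bookkeeping. O4-C1 breaks. O4-C9 rises to a double bond, C5-C1 rises to a double bond, and C9-C5 drops to a single bond. That makes one bond lost and three that change their order, all in the same step.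

One convention before we go on: the bond orders are of Wiberg's kind, in the IAO basis and the charges are IAO charges, at B3LYP-D3(BJ)/def2-SVP. We have several questions on the board. How long is the breaking bond at the saddle point? How far has each of the four bonds come? Where does the structure lie between the two ends? Does charge gather on the two atoms of the breaking bond?

Take the breaking bond alone to begin with. The optimised ring has O4-C1 measuring 1.49 Å at the reactant end of the path, and the saddle point has O4-C1 measuring 2.01 Å at the transition state. In bond orders, we read an O4-C1 bond order of 0.49, and O4-C1 has covered 49% of the way to its product bond order.

What of the two bonds on their way to double bonds? Here the structure shows an O4-C9 bond order of 1.43 and a C5-C1 bond order of 1.18. The fourth bond on our list shows a C9-C5 bond order of 1.40.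

So where are we on the path? The saddle point is central, and the path runs in one stage.

Next, the charges at the two ends of the breaking bond. The oxygen end goes with -0.36 e on O4 at the reactant end of the path and -0.41 e on O4 at the transition state. The carbon end goes with 0.13 e on C1 at the reactant end of the path and 0.13 e on C1 at the transition state.

That leaves the cost, and we need a convention for it: barriers are counted from the reactant at its lowest located minimum; unless something else is named they are given in electronic energy, in the gas phase, at ωB97M-V/def2-TZVP//B3LYP-D3(BJ)/def2-SVP. The calculation puts the step at a barrier of 24.7 kcal/mol in electronic energy above the reactant at its lowest located minimum at ωB97M-V/def2-TZVP//B3LYP-D3(BJ)/def2-SVP in the gas phase.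

And where does the step end? It ends with a -19.9 kcal/mol reaction energy in electronic energy between the separate, relaxed molecules of the two sides at ωB97M-V/def2-TZVP//B3LYP-D3(BJ)/def2-SVP in the gas phase.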